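Groups on the reacting atoms, straight off the drawing: `CCC[C:1]([N:2](C)[CH2:5][CH:8]=[CH2:4])=[CH2:3]>>CCC/[C:1](=[N:2]/C)[CH2:3][CH2:4][CH:8]=[CH2:5]`. C1 carries a propyl chain and N2, and its double bond runs to the terminal methylene C3. N2 carries a methyl group and an allyl arm, attached through the methylene C5. In that arm, C5 is joined to C8, which bears one hydrogen, and C8 is double-bonded to the terminal methylene C4. The reactant is a tertiary enamine with an allyl group on nitrogen, and a single molecule does everything here, with no partner. The reacting atoms form a ring of six, C3, C1, N2, C5, C8 and C4, chair-shaped at the saddle point. The two terminal methylene carbons meet: C3-C4 forms. N2-C5 breaks, which takes the allyl arm off nitrogen. In the same step C1-N2 rises to a double bond, C5-C8 rises to a double bond, C3-C1 drops to a single bond and C8-C4 drops to a single bond. What's new in the product: it is an open-chain imine, with C1 as the imine carbon, and C1 now bears a butenyl chain, running through C3, C4 and C8 out to the terminal methylene C5.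

We have computed 30 reactions of this reaction's class ourselves and counted them into a card (a summary in numbers, counted over reactions of one class); as drawn, each of them is a Claisen-type [3,3]-sigmatropic rearrangement of an allyl vinyl or allyl aryl ether, sulfide or amine; all of them start from an N-allyl-N-methyl enamine with a group on the vinyl carbon that bears nitrogen; the card takes, of each reaction, the path that passes through a chair-shaped saddle point and forms the new stereogenic double bond in the (Z) form. A barrier counts from the minimum at the reactant end of the path; all energies are electronic, at ωB97M-V/def2-TZVP//B3LYP-D3(BJ)/def2-SVP in the gas phase. On the card the middle eight tenths of the barriers run from 32.8 kcal/mol to 39.0 kcal/mol, around a median of 34.9 kcal/mol. With each member left out in turn, the median of the others misses its barrier by 2.3 kcal/mol on the mean and comes within two kcal/mol for 53% of them. For this reaction, left out of the count, the card says 34.8 kcal/mol. Computed for this reaction itself, the barrier is 38.8 kcal/mol. This barrier lies inside the span in which eight of ten of the card's barriers lie. By 4.0 kcal/mol the estimate is too low: a miss larger than the card's mean error, 2.3 kcal/mol. At the saddle point, in eight of ten of the card's reactions C3-C4 measures between 2.08 Å and 2.20 Å; the card's estimate is 2.17 Å, the calculated length 2.20 Å; in eight of ten of the card's reactions N2-C5 measures between 1.90 Å and 1.97 Å; the card's estimate is 1.94 Å, the calculated length 1.99 Å.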